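Question: trace the step `C[N:5]1[CH2:2][C:4](C)(C)[C:3]1=O>>C[N:5]=[C:3]=O.C[C:4](C)=[CH2:2]` along its path from the reactant end to the product end, and state where the transition state lies and how high the barrier is.

The answer begins at the reactant end, with `C[N:5]1[CH2:2][C:4](C)(C)[C:3]1=O`. This is a four-membered ring of N5, C2, C4 and C3. N5 carries a methyl group and is bonded to the methylene carbon C2 and to the carbonyl carbon C3. C4 carries two methyl groups and is bonded to C2 and to C3. The products as drawn are `C[N:5]=[C:3]=O` and `C[C:4](C)=[CH2:2]`. Comparing the two sides of the drawing, C4-C3 breaks and C2-N5 breaks. These two ring bonds share no atom, so the ring opens in two places and gives two molecules. The ring atoms divide in pairs: N5 goes with C3, and C2 goes with C4. N5 keeps its methyl group and C3 keeps its oxygen, and N5-C3 rises to a double bond in the isocyanate. C4 keeps its two methyl groups, and C4-C2 rises to a double bond in the alkene.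

The step drawn here, read from left to right, is a [2+2] cycloreversion of a beta-lactam to an alkene and an isocyanate.

Two conventions apply from here on. The setting, unless another is named: electronic energy, B3LYP-D3(BJ)/def2-SVP, the gas phase, with a barrier measured from the minimum at the reactant end of the path. In the same way, bond orders are Wiberg bond orders in the IAO basis.

The bonds to read along the path are C4-C3 and C2-N5, the two that break. 2% of the way along the stretch of the path in which the bonds change, the electronic energy at B3LYP-D3(BJ)/def2-SVP in the gas phase lies 22.4 kcal/mol above the minimum at the reactant end of the path; C4-C3 measures 1.53 Å (bond order 0.89), C2-N5 measures 1.71 Å (0.88).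

Where does the transition state lie? The transition state lies at 64% of the stretch of the path in which the bonds change.

What do C4-C3 and C2-N5 measure at that point, and how high does it stand? 64% of the way along the stretch of the path in which the bonds change, the electronic energy at B3LYP-D3(BJ)/def2-SVP in the gas phase lies 58.2 kcal/mol above the minimum at the reactant end of the path; C4-C3 measures 1.92 Å (bond order 0.42), C2-N5 measures 2.22 Å (0.23).

How high is the barrier? The calculation puts the step at a 58.2 kcal/mol barrier in electronic energy above the minimum at the reactant end of the path at B3LYP-D3(BJ)/def2-SVP in the gas phase. Beside it stands a 60.5 kcal/mol barrier in electronic energy above the minimum at the reactant end of the path at ωB97M-V/def2-TZVP//B3LYP-D3(BJ)/def2-SVP in the gas phase.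

How far have the bond changes come at the transition state? Judged by how far the bond changes have come at the transition state, 65% on average (under 40% early, over 60% late), the transition state is late; the per cent of the stretch says where it lies on the way, which is another measure. The path has a single stage.

The same two bonds, C4-C3 and C2-N5, are read once more near the close of the stretch. 99% of the way along the stretch of the path in which the bonds change, the electronic energy at B3LYP-D3(BJ)/def2-SVP in the gas phase lies 43.4 kcal/mol above the minimum at the reactant end of the path; C4-C3 measures 2.31 Å (bond order 0.08), C2-N5 measures 2.41 Å (0.02).

From the point at 99% of that stretch the energy has 31.8 kcal/mol yet to fall to the minimum at the product end of the path. The calculation gives an 11.6 kcal/mol reaction energy in electronic energy between the minima at the two ends of the path at B3LYP-D3(BJ)/def2-SVP in the gas phase.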